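The bonds to make and break can be read straight off the drawing, `N#Cc1ccc([C:6]2([C:8](=[O:3])[N-:9][Br:7])CC2)cc1>>N#Cc1ccc([C:6]2([N:9]=[C:8]=[O:3])CC2)cc1.[Br-:7]`: C6-N9 forms, C6-C8 breaks and N9-Br7 breaks. The step drawn here, read from left to right, is a Hofmann rearrangement of an N-haloamide anion to an isocyanate and a halide ion.

On the left stands an anion with its formal negative charge on N9, and that nitrogen also carries the bromine. C6 has to shift its attachment from C8 over to N9. The group that travels is a three-membered carbon ring, and a benzene ring with a cyano group hangs on it. On the right the bromine has gone off as bromide and C8-N9 rises to a double bond, which leaves N9 bonded to C6 and C8, with O3 still on C8. The negative charge goes with the bromide, and the organic product is neutral.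

Anyone planning this step wants the barrier, but which barrier? How high is the saddle point in bare electronic energy, and where does it sit once zero-point energy, enthalpy and free energy are brought in? How far apart do different methods put it on the same structures? And what does the surrounding medium do to it?

To put a number on it, the level is ωB97M-V/def2-TZVP//B3LYP-D3(BJ)/ma-def2-SVP (with p functions on hydrogen) in a conductor-like polarizable continuum model of water, the energies are given in electronic energy and a barrier is counted from the reactant at its lowest located minimum, unless something else is named; the geometries were optimised in that medium too. For this step the calculation gives a barrier of 18.7 kcal/mol above the reactant at its lowest located minimum, in electronic energy at ωB97M-V/def2-TZVP//B3LYP-D3(BJ)/ma-def2-SVP (with p functions on hydrogen) in a conductor-like polarizable continuum model of water.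

Zero-point energy is the first correction, and with it the step has a barrier of 17.1 kcal/mol above the reactant at its lowest located minimum, in electronic energy with zero-point energy at ωB97M-V/def2-TZVP//B3LYP-D3(BJ)/ma-def2-SVP (with p functions on hydrogen) in a conductor-like polarizable continuum model of water. Enthalpy comes next, with a barrier of 17.4 kcal/mol above the reactant at its lowest located minimum, in enthalpy at ωB97M-V/def2-TZVP//B3LYP-D3(BJ)/ma-def2-SVP (with p functions on hydrogen) in a conductor-like polarizable continuum model of water.

The free energy of activation is the free-energy difference between the saddle point and the reactant, the quantity that goes into a rate expression. The plain harmonic treatment gives a barrier of 17.2 kcal/mol above the reactant at its lowest located minimum, in free energy (harmonic, 1 atm) at ωB97M-V/def2-TZVP//B3LYP-D3(BJ)/ma-def2-SVP (with p functions on hydrogen) in a conductor-like polarizable continuum model of water. With the low modes handled after Grimme, the step shows a barrier of 17.0 kcal/mol above the reactant at its lowest located minimum, in free energy (low modes after Grimme, 1 atm) at ωB97M-V/def2-TZVP//B3LYP-D3(BJ)/ma-def2-SVP (with p functions on hydrogen) in a conductor-like polarizable continuum model of water. The standard state is the last switch, and the harmonic treatment then has a barrier of 17.2 kcal/mol above the reactant at its lowest located minimum, in free energy (harmonic, 1 M) at ωB97M-V/def2-TZVP//B3LYP-D3(BJ)/ma-def2-SVP (with p functions on hydrogen) in a conductor-like polarizable continuum model of water. The Grimme treatment at that standard state has a barrier of 17.0 kcal/mol above the reactant at its lowest located minimum, in free energy (low modes after Grimme, 1 M) at ωB97M-V/def2-TZVP//B3LYP-D3(BJ)/ma-def2-SVP (with p functions on hydrogen) in a conductor-like polarizable continuum model of water.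

Now for the methods, with the structures left alone. Keeping the structures of the saddle point and of the minima on both sides as B3LYP-D3(BJ)/ma-def2-SVP (with p functions on hydrogen) gave them, the barrier in electronic energy above the reactant at its lowest located minimum in a conductor-like polarizable continuum model of water is 14.7 kcal/mol at B3LYP-D3(BJ)/ma-def2-SVP (with p functions on hydrogen), 13.8 kcal/mol at B3LYP-D3(BJ)/def2-TZVP, 16.8 kcal/mol at PBE0-D3(BJ)/def2-TZVP, 18.3 kcal/mol at ωB97X-D/def2-TZVP and 18.7 kcal/mol at ωB97M-V/def2-TZVP.

The surrounding medium comes last, and three settings are on hand. Going from the gas phase to a conductor-like polarizable continuum model of dichloromethane at B3LYP-D3(BJ)/ma-def2-SVP (with p functions on hydrogen), both on the geometries optimised in a conductor-like polarizable continuum model of water, in electronic energy, lowers the barrier, counted from the reactant at its lowest located minimum, by 4.0 kcal/mol. Next, going from the gas phase to a conductor-like polarizable continuum model of acetonitrile at B3LYP-D3(BJ)/ma-def2-SVP (with p functions on hydrogen), both on the geometries optimised in a conductor-like polarizable continuum model of water, in electronic energy, lowers the barrier, counted from the reactant at its lowest located minimum, by 4.8 kcal/mol. Then, going from the gas phase to a conductor-like polarizable continuum model of water at B3LYP-D3(BJ)/ma-def2-SVP (with p functions on hydrogen), both on the geometries optimised in a conductor-like polarizable continuum model of water, in electronic energy, lowers the barrier, counted from the reactant at its lowest located minimum, by 4.9 kcal/mol.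

Where does the step lead? The step has a -42.7 kcal/mol reaction energy between the minima at the two ends of the path, in electronic energy at B3LYP-D3(BJ)/ma-def2-SVP (with p functions on hydrogen) in a conductor-like polarizable continuum model of water. The path shows a -39.6 kcal/mol reaction energy between the minima at the two ends of the path, in electronic energy at ωB97M-V/def2-TZVP//B3LYP-D3(BJ)/ma-def2-SVP (with p functions on hydrogen) in a conductor-like polarizable continuum model of water.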